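I start where the forecaster started. The forecaster thought of a shift around six atoms in which both changing sigma bonds would move in one cyclic transition state. Let me set the atoms down before I follow that reasoning. The reactant is `CO[C:4](=[CH2:5])[O:9][CH2:7][C:6](C1OCCO1)=[CH2:8]`. C4 carries a methoxy group, a double bond to C5 and a single bond to O9. O9 is tied to C7, C7 to C6, and C6 has a double bond to C8. C6 also bears the five-membered ring with two oxygens. The product is `CO[C:4]([CH2:5][CH2:8][C:6](C1OCCO1)=[CH2:7])=[O:9]`. I read the changes off the two drawings. C5-C8 forms. O9-C7 breaks. C4-O9 rises to a double bond. C7-C6 rises to a double bond. C5-C4 drops to a single bond. C6-C8 drops to a single bond. The reacting atoms close a ring of six at the transition state, and its shape is a boat.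

Now the reasoning toward the guesses. The forecaster reasoned that the methoxy group on C4 would feed electron density into the neighbouring double bond. It reasoned that this would weaken and stretch O9-C7 at the transition state. The forecaster expected the growing carbonyl at C4-O9 to be stabilised, and it thought that this should pull the barrier down. The ring substituent on C6 was thought to be a spectator. The forecaster judged that the boat shape would cost extra energy, so the barrier should sit above that of a chair. For the geometry, it expected a long forming bond and a stretched breaking bond. As to the place on the path, the forecaster guessed a central transition state.

I turn to the calculation. Geometry comes before energy. I take the new carbon-carbon bond and ask how close its ends have come. The optimised saddle point has C5-C8 measuring 2.53 Å at the transition state. The forecast of 2.32 Å for C5-C8 is 0.21 Å shorter than the calculated value. For scale, I note C5-C8 measuring 1.54 Å at the product end of the path.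

Next the ether bond that has to go. It starts as O9-C7 measuring 1.42 Å at the reactant end of the path. At the saddle point I find O9-C7 measuring 1.85 Å at the transition state. On this distance, the forecast of 2.02 Å for O9-C7 is 0.17 Å longer than the calculated value.

How far has each bond come? I need a convention here: by bond order is meant the Wiberg bond order in the IAO basis, by charge the IAO charge, at B3LYP-D3(BJ)/def2-SVP. Computed, C5-C8 has made 25% of its change in bond order at the transition state, and O9-C7 has made 48% of its change in bond order. Averaging the pair, the two forming and breaking bonds have made 36% of their change in bond order on average. Regarding the place of the saddle point on the path, the blind forecast that the transition state would be central does not hold: the transition state is early.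

One check on the motion itself. The saddle point carries a single imaginary frequency of 476i cm-1. Within that mode, O9-C7 makes up 70% of the stretching of the two forming and breaking bonds in the imaginary mode.

Now the energies. The convention is stated once: barriers are counted from the reactant at its lowest located minimum; unless something else is named they are given in free energy (low modes after Grimme, 1 M), in the gas phase, at ωB97M-V/def2-TZVP//B3LYP-D3(BJ)/def2-SVP. I look at the overall change across the step, which is a reaction energy in free energy (low modes after Grimme, 1 M) between the separate, relaxed molecules of the two sides at ωB97M-V/def2-TZVP//B3LYP-D3(BJ)/def2-SVP in the gas phase that comes to -35.9 kcal/mol. Then the climb to the boat. The calculation finds a barrier of 27.1 kcal/mol in free energy (low modes after Grimme, 1 M) above the reactant at its lowest located minimum at ωB97M-V/def2-TZVP//B3LYP-D3(BJ)/def2-SVP in the gas phase. For this height, the blind forecast of 29.0 kcal/mol for the barrier in free energy (low modes after Grimme, 1 M) above the reactant at its lowest located minimum at ωB97M-V/def2-TZVP//B3LYP-D3(BJ)/def2-SVP in the gas phase lies 1.9 kcal/mol over the calculated value and counts as a hit.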